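`COc1ccc([C:9](=[O:4])[Si:2](C)(C)C)cc1`

Note to self, reacting atoms first. On C9 sit three partners as drawn, O4 by a double bond, Si2 by a single bond and a benzene ring, in `COc1ccc([C:9](=[O:4])[Si:2](C)(C)C)cc1>>COc1ccc([C:9][O:4][Si:2](C)(C)C)cc1`. The step drawn here, read from left to right, is a 1,2-shift of silicon from carbon to oxygen in an acylsilane. The reactant is the acylsilane itself, with C9 as its carbonyl carbon and O4 as its carbonyl oxygen. Si2 carries three methyl groups and has C9 as its fourth partner. Si2 and O4 both hang on C9 in the reactant, with no direct bond between them. The benzene ring bears a methoxy group para to C9. Neither molecule carries a formal charge, and the two are isomers. In the product, C9 has two bonded partners, the ring and O4, and no hydrogen: a carbene carbon as drawn. O4 there links C9 and Si2. Two drawn bond changes involve silicon: Si2-O4 forms and Si2-C9 breaks. In the same step, C9-O4 drops to a single bond. Each barrier stands above the reactant at its lowest located minimum; the structures are the gas-phase ones throughout, and a solvent model is laid on them in single-point calculations; all barriers rest on electronic energies from B3LYP-D3(BJ)/def2-SVP. This step's barrier is 34.1 kcal/mol in the gas phase and 35.8 kcal/mol in a conductor-like polarizable continuum model of acetonitrile; the shift with the change of medium is +1.7 kcal/mol. In the class as counted, 105 steps, the median of the shifts is +1.0 kcal/mol, and +0.2 kcal/mol to +1.7 kcal/mol is the span of eight in ten; this step, itself counted, lies at the upper edge of that span. Where a further step of this class comes in, add 1.0 kcal/mol to the value in the gas phase, and the result estimates that step's barrier in the conductor-like model of acetonitrile; the margin that goes with the estimate is 0.8 kcal/mol, the span's greatest distance from the median; the margin speaks of the shift alone and leaves open whether the continuum model is right; more than half of the median shift is margin here (0.8 kcal/mol of 1.0 kcal/mol): the direction carries to a further step, the size much less so. This step's barrier by the rule is 34.1 kcal/mol plus 1.0 kcal/mol, which is 35.1 kcal/mol, and the calculation in the conductor-like model of acetonitrile has 35.8 kcal/mol, so that 0.7 kcal/mol lies between the two, inside the margin; with nothing added the gap would be 1.7 kcal/mol.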